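`c1c(S(=O)(=O)C)c[cH:6][c:10](-[c:11]2[c:2](-[c:7]3[cH:1]cc(c[c:4]3[F:5])F)[c:9](cc(o2)C)=[O:8])c1`

We begin at C7-C2, the single bond between a benzene ring bearing fluorine atoms and a six-membered ring built from five carbons and one oxygen. Here is the whole molecule on the board: `c1c(S(=O)(=O)C)c[cH:6][c:10](-[c:11]2[c:2](-[c:7]3[cH:1]cc(c[c:4]3[F:5])F)[c:9](cc(o2)C)=[O:8])c1`. Start and end carry one and the same drawing, with every bond kept. What happens here is the passage of two linked aromatic rings through a common plane. Let us walk round the axis atom by atom. Next to the axis, C1 bears a hydrogen, C4 bears a fluorine, C9 bears a carbonyl oxygen and C11 bears an aryl ring. Further out on the benzene ring, a second fluorine sits on the carbon across from C7, in line with the axis. On the other ring, C11 is bonded to the ring oxygen, and a methyl group sits on the carbon at the far side of that oxygen. The ring on C11 carries a methylsulfonyl group across from C10. A neural network potential named OrbMol v2 provided both geometries and energies. Now the board asks us some questions. Which atoms face which when the two rings share a plane? How far does the twist travel? Which contact on each edge is the tight one? Does the ring on C11 sit still meanwhile? What does the whole passage cost, and do start and end differ in energy? We take the pairing first. In the flat form C4 lines up with C9, and C1 with C11. Now we follow the three points along the path. The twist of one ring against the other reads 5° at the saddle, against about 65° before the turn and about 65° after the turn. The dihedral angle C4-C7-C2-C11 is 176° at the saddle point. Next we look at the axis and the angle beside it. Before the turn C7-C2 is 1.48 Å, at the transition state 1.50 Å, after the turn 1.48 Å. The angle C7-C2-C9 is 118° before the turn, 124° at the saddle point and 118° after the turn. We turn to the two edges, taking the fluorine side first. On the edge where C4 faces C9, the closest contact at the saddle point is F5···O8 at 2.46 Å. The hydrogen side comes next. At the transition state, where C1 meets C11, H1···C10 is down to 2.25 Å. Our eye moves out to the methylsulfonyl ring. The group joined through C11-C10 turns as well. A word on the source of our energies comes before we write them. The potential aims to copy ωB97M-V with def2-TZVPD. We now turn to the cost of the passage. Gas-phase electronic energy is meant, measured from the starting form, where nothing else is named. We write down a barrier of 19.4 kcal/mol in electronic energy. The barrier belongs to a single starting conformer. With vibrations and temperature included, we write 20.1 kcal/mol as the free energy of activation at 298 K (Grimme's treatment of low modes). Now we set the two ends of the path side by side. The end minus the start is 0.1 kcal/mol in electronic energy, too little to call one the lower. In free energy at 298 K, end minus start is 0.2 kcal/mol. Only this passage was computed, not the one that brings C4 past C11.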